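What a forecaster could see here was a drawing: the structures, the bonds that change, the level and the medium. What it could not see was any number of the calculation, neither an energy nor a distance nor a charge.

The step as drawn runs `CCS[C@@H]1C[C@@H:8]2[CH:4]=[CH:1][C@@:9]1(C(=O)OC)[C:2](=O)[O:7]2>>CCS[C@@H]1C[CH:8]=[CH:4][CH:1]=[C:9]1C(=O)OC.O=[C:2]=[O:7]`. As drawn, from left to right, this step is a retro-Diels-Alder loss of carbon dioxide from the bicyclic adduct of a 2-pyrone and an alkene.

The reactant `CCS[C@@H]1C[C@@H:8]2[CH:4]=[CH:1][C@@:9]1(C(=O)OC)[C:2](=O)[O:7]2` contains a six-membered carbocycle spanned by a lactone bridge. C9 is quaternary: it bears the methyl ester group, the ring carbon with the ethylthio group, the alkene carbon C1 and the lactone carbonyl carbon C2. C2 is joined to O7, and O7 is joined to C8, a ring carbon that also bears the alkene carbon C4. The products as drawn are the diene `CCS[C@@H]1C[CH:8]=[CH:4][CH:1]=[C:9]1C(=O)OC` and carbon dioxide, `O=[C:2]=[O:7]`. Two bonds break, C9-C2 and C8-O7. C9-C1 rises to a double bond, C4-C8 rises to a double bond, O7-C2 rises to a double bond and C1-C4 drops to a single bond. The ethylthio group and the ester group stay on the ring.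

From these structures the forecaster reasoned that the cyclic transition state would be well organised. It expected that the bridge and the carbon bearing the thioether would not change the barrier that much. The forecaster thought that radical or partial negative character developing at C9 would spread into the adjacent alkene and the ester carbonyl. It reasoned that the bond to the secondary allylic carbon C8 would have less extra stabilization. Both bonds should be stretched at the transition state. The forecaster concluded that the transition state would be central, since bond breaking would be advanced while the linear carbon dioxide and the planar diene would not yet be complete. The forecaster inferred from this a value for the barrier and a length for each breaking bond.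

The calculation begins with the geometry. The optimised structures have C9-C2 measuring 1.55 Å at the reactant end of the path and C9-C2 measuring 1.85 Å at the transition state. The forecast of 2.25 Å for C9-C2 was 0.40 Å too long. The carbon-oxygen bond of the bridge shows C8-O7 measuring 1.46 Å at the reactant end of the path and C8-O7 measuring 2.11 Å at the transition state. The forecast of 2.10 Å for C8-O7 was 0.01 Å too short, which counts as a hit. The saddle point carries a single imaginary frequency of 551i cm-1. Of the stretching of the two breaking bonds in the imaginary mode, C9-C2 makes up 63%.

As to how the electrons are counted, the bond orders are of Wiberg's kind, in the IAO basis and the charges are IAO charges, at B3LYP-D3(BJ)/def2-SVP. The saddle point has a bond order of 0.54 for C9-C2 at the transition state and a bond order of 0.29 for C8-O7. The same saddle point has a bond order of 1.22 for C9-C1, a bond order of 1.38 for C4-C8 and a bond order of 1.52 for O7-C2. The link between the two alkene carbons carries a bond order of 1.50 for C1-C4. The oxygen of the bridge shows a charge of -0.33 e on O7 at the reactant end of the path and a charge of -0.42 e on O7 at the transition state. Its carbon neighbour in the bridge shows a charge of 0.51 e on C2 at the reactant end of the path and a charge of 0.53 e on C2 at the transition state.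

How far have the two breaking bonds come? C9-C2 has covered 40% of the way to its product bond order, and C8-O7 has covered 67% of the way to its product bond order. The two breaking bonds have made 54% of their change in bond order on average. The blind forecast that the transition state would be central holds: this is a central transition state. The path has a single stage.

Now the energies. Barriers are counted from the minimum at the reactant end of the path; unless something else is named they are given in free energy (harmonic, 1 M), in the gas phase, at ωB97M-V/def2-TZVP//B3LYP-D3(BJ)/def2-SVP. For the whole step the calculation gives a reaction energy in free energy (harmonic, 1 M) between the minima at the two ends of the path at ωB97M-V/def2-TZVP//B3LYP-D3(BJ)/def2-SVP in the gas phase that comes to -18.1 kcal/mol. The climb to the saddle point comes out as a barrier in free energy (harmonic, 1 M) above the minimum at the reactant end of the path at ωB97M-V/def2-TZVP//B3LYP-D3(BJ)/def2-SVP in the gas phase that comes to 32.7 kcal/mol. The blind forecast of 27.0 kcal/mol for the barrier in free energy (harmonic, 1 M) above the minimum at the reactant end of the path at ωB97M-V/def2-TZVP//B3LYP-D3(BJ)/def2-SVP in the gas phase was 5.7 kcal/mol too low.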